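Which bonds have to be made and broken, and between which named atoms, in `[H]/N=[C:4]([C:9](C)=O)/[CH:7]=[CH:1]\[CH3:5]>>C[CH:9]=O.N=[C:4]=[CH:7][CH:1]=[CH2:5]`? A class here gathers steps in which the same bonds change; in this step a carbon-hydrogen bond forms, a carbon-carbon bond breaks, a carbon-hydrogen bond breaks, two carbon-carbon single bonds become double bonds and a carbon-carbon double bond becomes a single bond; its fellow members are steps that start from one molecule, from two public data sets, recomputed here. The sorting looks at the changing bonds and at which of them share an atom, at nothing beyond in the molecule; the members hold up to 9 non-hydrogen atoms. Start with the hydrogen: H5 is one of the three hydrogens on C5, the methyl carbon at the end of the chain. The C5-H5 bond breaks and the C9-H5 bond forms. What is C9 in the reactant? It is the carbonyl carbon of an acetyl group, bearing a methyl group and the oxygen, and it is joined to C4. The C9-C4 bond breaks. And C4? It is the imine carbon, with a double bond to the nitrogen, which carries one hydrogen, and a single bond to C7. C7 and C1 each bear one hydrogen and share the double bond of the chain. That C7-C1 bond drops to a single bond, while C4-C7 rises to a double bond and C5-C1 rises to a double bond. At the saddle point the reacting atoms C9, C4, C7, C1, C5 and H5 form a ring of six atoms. What do you get out? Two molecules: acetaldehyde, with the former H5 on C9, and an open chain in which C4 now bears two double bonds, one to the nitrogen and one to C7, and C5 is a methylene end. B3LYP-D3(BJ)/def2-SVP, gas phase, for energies, geometries and harmonic frequencies alike; in this class one molecule passes through the saddle point, and both barriers count from the minimum at the reactant end of the path. The zero-point energy is the vibrational energy left at absolute zero; the saddle point's share less the starting point's is added to the electronic barrier. A correction of -4.0 kcal/mol leads from this step's barrier of 58.6 kcal/mol in electronic energy to 54.6 kcal/mol with zero-point energy. 30 steps of the class are counted: their median correction is -4.6 kcal/mol, and four of five run from -5.7 kcal/mol to -3.9 kcal/mol; this step's correction lies inside that range. On a further step of the class take 4.6 kcal/mol off the electronic barrier and keep a margin of 1.1 kcal/mol: that held in at least four of five counted steps. For this step the median correction gives 54.0 kcal/mol, the computed barrier 54.6 kcal/mol: a gap of 0.6 kcal/mol, inside the margin. This step's electronic barrier is better taken from ωB97M-V/def2-TZVP, which on the same geometries gives 65.9 kcal/mol.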